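The forecaster had before it the two drawn molecules, the product, the bonds that change, and the level and medium of the calculation; it had no energy, no length and no bond order. The step is `C[C:3](C)=[CH:4][NH2:9].N[C:8]#[CH:5]>>[H]/[N:9]=[CH:4]/[C:3](C)(C)/[CH:5]=[CH:8]/N`. Partner A is `C[C:3](C)=[CH:4][NH2:9]`, which bears C3, C4, H9 and N9, and partner B is `[CH:5]#[C:8]N`, which bears C5 and C8. As drawn, C3 carries two methyl groups and is joined by a double bond to C4, which bears the amino nitrogen N9 with its hydrogen H9. In the other molecule C8 carries an amino group and is joined by a triple bond to the terminal carbon C5. Two bonds form, C3-C5 and H9-C8, and one bond, N9-H9, breaks. The reacting atoms C3, C4, N9, H9, C8 and C5 make a ring of six atoms at the transition state.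

The forecaster reasoned that the nitrogen of the first molecule would make C3 its electron-rich end. It reasoned that a carbon with two methyl groups should be slow to accept a fourth carbon neighbour. The amino group on C8 was thought to push electron density toward C5, so the forecaster judged the alkyne a poor electrophile and the polarity mismatched. Against this, the forecaster argued that the step should release much energy and that a hydrogen should leave nitrogen with greater ease than it would leave carbon. Weighing these, the forecaster concluded that the barrier would fall between an easy and a prohibitive one for this kind of hydrogen shift. For the geometry, the forecaster assumed a forming carbon-carbon bond of the length that it thought usual for such six-membered transition states. It reasoned that the bond from nitrogen to hydrogen would be stretched only moderately, since the step should be energy-releasing. The forecaster pictured the hydrogen roughly midway in its shift, and it concluded that the transition state would be central.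

Geometry comes before energy. The optimised saddle point has C3-C5 at 2.10 Å at the transition state, on the way to C3-C5 at 1.53 Å at the product end of the path. The blind forecast of 2.20 Å for C3-C5 at the transition state is 0.10 Å longer than the calculated value and counts as a hit. The bond that gives up the hydrogen starts with N9-H9 at 1.02 Å at the reactant end of the path, and the saddle point shows N9-H9 at 1.10 Å at the transition state. On that length, the forecast of 1.25 Å for N9-H9 is 0.15 Å longer than the calculated value and counts as a hit. The hydrogen's new contact appears as H9-C8 at 1.75 Å.

For the height of the step a convention is needed: the level is ωB97M-V/def2-TZVP//B3LYP-D3(BJ)/def2-SVP in the gas phase and the energies are given in electronic energy, unless something else is named; a barrier is counted from the complex of the two partners. The calculation finds a 30.2 kcal/mol barrier in electronic energy above the complex of the two partners at ωB97M-V/def2-TZVP//B3LYP-D3(BJ)/def2-SVP in the gas phase. The blind forecast of 34.0 kcal/mol for the barrier in electronic energy above the complex of the two partners at ωB97M-V/def2-TZVP//B3LYP-D3(BJ)/def2-SVP in the gas phase lies 3.8 kcal/mol over the calculated value. The ends of the path are separated by a -39.4 kcal/mol reaction energy in electronic energy between the minima at the two ends of the path at ωB97M-V/def2-TZVP//B3LYP-D3(BJ)/def2-SVP in the gas phase.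

What remains is how far the bonds have come at the saddle point, and here the bond orders are of Wiberg's kind, in the IAO basis and the charges are IAO charges, at B3LYP-D3(BJ)/def2-SVP. In these terms C3-C5 has made 40% of its change in bond order at the transition state, while N9-H9 has made 21% of its change in bond order. For the third bond, H9-C8 has made 20% of its change in bond order. Over the set, on average the three forming and breaking bonds stand at 27% of their change in bond order. As to the position of the saddle point on the path, the blind forecast that the transition state would be central does not hold: the transition state is early.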